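Which bonds have to be made and broken in the step `N#CC[N:7]=[N+:4]=[N-:1].C1CC([CH:5]=[CH2:6])C1>>N#CC[N:7]1[N:4]=[N:1][CH2:6][C@H:5]1C1CCC1`? The step drawn here, read from left to right, is a 1,3-dipolar cycloaddition of an azide to an alkene. N7-C5 and N1-C6 are the two bonds to be made, and neither has a counterpart on the left side. No atom is cut away from its partner: N7-N4 and C5-C6 are drawn double on the left, and each drops to a single bond on the right. The left side holds two molecules. Cyanomethyl azide, `N#CC[N:7]=[N+:4]=[N-:1]`, carries a chain of three nitrogens: N7 bears the cyanomethyl group, N4 has a formal positive charge, and N1, the terminal atom, has a formal negative charge. Vinylcyclobutane, `[CH2:6]=[CH:5]C1CCC1`, has a vinyl group on a cyclobutane ring: C5 is the vinyl carbon joined to the ring and bears one hydrogen, and C6 is the methylene end. The right side holds one molecule, `N#CC[N:7]1[N:4]=[N:1][CH2:6][C@H:5]1C1CCC1`, with no formal charges. Its new five-membered ring runs through N7, N4, N1, C6 and C5, with a double bond between N4 and N1. The new N7-C5 bond joins the two atoms that carry substituents. C5 is drawn as a stereocentre, bearing hydrogen, the cyclobutane ring, N7 and C6. Both levels are run on one set of geometries, from B3LYP-D3(BJ)/def2-SVP; all energies are electronic energies in the gas phase; a reaction energy is the difference between the separate, relaxed molecules of the two sides. From B3LYP/def2-SVP to B3LYP-D3(BJ)/def2-SVP this step's reaction energy goes from -25.3 kcal/mol to -32.9 kcal/mol; that is a shift of -7.6 kcal/mol. In this class, with 636 steps counted, the shift has a median of -7.5 kcal/mol, eight of ten from -9.2 kcal/mol to -6.0 kcal/mol; among those counted, this step lies inside that span. On a further step of the class, the estimate of the reaction energy at B3LYP-D3(BJ)/def2-SVP is the value at B3LYP/def2-SVP less 7.5 kcal/mol; 1.7 kcal/mol is the margin, that span's farthest reach from its median; such a margin covers the move from one level to the other and says nothing of the error left at the second. Applied to this step, the rule turns -25.3 kcal/mol into -32.8 kcal/mol (less 7.5 kcal/mol), against -32.9 kcal/mol at B3LYP-D3(BJ)/def2-SVP, a gap of 0.1 kcal/mol, inside the margin.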